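Look at the step as drawn: `C[Si](C)(C)[N:1]=[N+:2]=[N-:6].N#C[C:7]#[C:5]C#N>>C[Si](C)(C)[n:1]1[n:2][n:6][c:5](C#N)[c:7]1C#N`. On N1 of the azide `C[Si](C)(C)[N:1]=[N+:2]=[N-:6]` you find a trimethylsilyl group, and each of the alkyne carbons C7 and C5 of `N#C[C:7]#[C:5]C#N` carries a cyano group. Two bonds form, N1-C7 and N6-C5. The product has a ring of five atoms. What is changed in the second member? The group on N1: the azide is now `[N-]=[N+]=Nc1cccc(Cl)c1`, with a 3-chlorophenyl group in place of the trimethylsilyl group. That puts the change directly on an atom that gains a bond, and the alkyne stays as it is.

What would you expect from the structures alone? The forecaster reasoned that two cyano groups would make the alkyne strongly electron-poor, and that the barrier would depend on how readily the azide donates electron density. It expected conjugation with the ring and the inductive pull of the chlorine to lower the occupied orbital of the aryl azide, but it was mistaken about the conjugation, which raises the highest occupied orbital. It thought that bending at N1 would lose part of that conjugation and add distortion cost. The forecaster reasoned that electropositive silicon would push electron density onto N1 and raise the occupied orbitals of the azide. It concluded that the trimethylsilyl member would have the lower barrier, and it guessed a size for the gap.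

A word on the energies: unless something else is named, an energy here is an electronic energy at ωB97M-V/def2-TZVP on geometries from B3LYP-D3(BJ)/def2-SVP in the gas phase and a barrier is counted from the separated molecules. As to the order of the two barriers, the blind forecast that the trimethylsilyl member would have the lower barrier holds: the barrier in electronic energy above the separated molecules at ωB97M-V/def2-TZVP//B3LYP-D3(BJ)/def2-SVP in the gas phase for the 3-chlorophenyl member, 16.8 kcal/mol, is higher than that for the trimethylsilyl member, 15.1 kcal/mol. The blind forecast of 3.0 kcal/mol for the gap by which the trimethylsilyl member would lie below the other, both barriers taken in electronic energy above the separated molecules at ωB97M-V/def2-TZVP//B3LYP-D3(BJ)/def2-SVP in the gas phase, came out 1.3 kcal/mol too large, which counts as a hit. Across the pair, the barrier in electronic energy above the separated molecules at ωB97M-V/def2-TZVP//B3LYP-D3(BJ)/def2-SVP in the gas phase of the 3-chlorophenyl member lies 1.7 kcal/mol above that of the trimethylsilyl member. Set a second pair of numbers beside that: the barrier in electronic energy above the separated molecules at B3LYP-D3(BJ)/def2-SVP in the gas phase for the 3-chlorophenyl member, 13.1 kcal/mol, is higher than that for the trimethylsilyl member, 11.0 kcal/mol.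

Now you can open the transition states. One convention comes along: by bond order is meant the Wiberg bond order in the IAO basis, by charge the IAO charge, at B3LYP-D3(BJ)/def2-SVP. Where on the path do they stand? The transition state is early in both members. The changed group stands on N1, and the next bond to ask about is N1-C7, with N6-C5 at the other end of the azide. How far has each come? The two members are about the same in the share of its change in bond order that N1-C7 has made, the share of its change in bond order that N6-C5 has made, the charge on C7 and the charge on C5, all at the transition state. Look at the aryl case on its own: at the transition state of the 3-chlorophenyl member, N1-C7 and N6-C5 are about equally far along. Where does each step end? The reaction energy in electronic energy between the separate, relaxed molecules of the two sides at ωB97M-V/def2-TZVP//B3LYP-D3(BJ)/def2-SVP in the gas phase for the trimethylsilyl member, -70.5 kcal/mol, and that for the 3-chlorophenyl member, -70.2 kcal/mol, are about the same.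

What differs, then? Go to the nitrogens of the azide. At the substituted end, the charge on N1 at the transition state of the 3-chlorophenyl member, -0.14 e, is more positive than that at the transition state of the trimethylsilyl member, -0.38 e. At the terminal end, the charge on N6 at the transition state of the 3-chlorophenyl member, -0.10 e, is more positive than that at the transition state of the trimethylsilyl member, -0.15 e. Does the charge on N6 go along with the barrier here?

In this pair the lower barrier in electronic energy above the separated molecules at ωB97M-V/def2-TZVP//B3LYP-D3(BJ)/def2-SVP in the gas phase goes with the more negative charge on N6 at the transition state.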